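Start with what the forecaster saw: `C1CC1[C:7]([CH:4]=[CH2:8])=[CH2:2].N#C[C:1](C#N)=[CH2:3]>>N#C[C:1]1(C#N)[CH2:2][C:7](C2CC2)=[CH:4][CH2:8][CH2:3]1`. The forecaster reasoned that the two cyano groups on C1 would pull electron density strongly from their double bond and make the unsubstituted end C3 the most electrophilic site.

The step drawn here, read from left to right, is a Diels-Alder reaction. Partner A is `[CH2:8]=[CH:4][C:7](=[CH2:2])C1CC1`, which bears C2, C4, C7 and C8, and partner B is `[CH2:3]=[C:1](C#N)C#N`, which bears C1 and C3.

Read the drawing with me before you go on. C2 and C8 are the two methylene ends of partner A, C4 is the inner carbon next to C8, and C7 carries the cyclopropyl group. C1 carries both cyano groups, and C3 is the methylene end of partner B. Two bonds form, C8-C3 and C2-C1. In the same step C4-C7 rises to a double bond, while C7-C2, C8-C4 and C3-C1 each drops to a single bond. The product holds a ring of six carbons: C1, C2, C7, C4, C8 and C3. The cyclopropyl group stays on C7.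

What did the forecaster make of the ends that meet here? It expected C1 to be the end that bonds last. The forecaster reasoned that the cyclopropyl group on C7 would donate into partner A and raise the nucleophilicity of C2 above that of C8. In this path C3 meets C8, and C1 meets C2. The forecaster judged this pairing to be the less favoured one, so the barrier should sit above what the best pairing would give.

And what should that mean for the shape of the transition state? The forecaster pictured a short, well-developed C8-C3 bond and a long C2-C1 bond.

How high should the climb be? The forecaster argued that an activated partner B meeting a donor-substituted partner A should keep the electronic barrier down. It reasoned that the lost translational and rotational freedom of two molecules coming together would add to that in free energy.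

Where on the path should the transition state lie? The forecaster concluded that it should lie early because the C8-C3 bond would be only partly formed, the C2-C1 bond would stay distant from its final length and the reaction should be strongly exergonic.

Now open the calculation. How close have C8 and C3 come? The optimised structure has C8-C3 at 2.03 Å at the transition state. The forecast of 2.05 Å for C8-C3 was 0.02 Å too long, which counts as a hit.

And the second new bond? You find C2-C1 at 2.62 Å. The forecast of 2.65 Å for C2-C1 was 0.03 Å too long, which counts as a hit. For scale, the finished ring has C8-C3 at 1.54 Å at the product end of the path and C2-C1 at 1.57 Å.

Distances are one measure, and bond orders are another: the charges are IAO charges and the bond orders are of Wiberg's kind, in the IAO basis, at B3LYP-D3(BJ)/def2-SVP. For the two new bonds you read C8-C3 with a bond order of 0.49 at the transition state and C2-C1 with a bond order of 0.19. Inside partner A you read C4-C7 with a bond order of 1.29, C8-C4 with a bond order of 1.45 and C7-C2 with a bond order of 1.56. Inside partner B you read C3-C1 with a bond order of 1.36.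

How far have the new bonds come? C8-C3 has covered 48% of the way to its product bond order, and C2-C1 has covered 20% of the way to its product bond order. The two forming bonds have made 34% of their change in bond order on average. As for the position on the path, the blind forecast that the transition state would be early holds: this is an early transition state.

Which frontier orbitals stand closest across the two partners? The gap from the HOMO of partner A to the LUMO of partner B at B3LYP-D3(BJ)/def2-SVP, 3.2 eV, is smaller than the gap from the HOMO of partner B to the LUMO of partner A at B3LYP-D3(BJ)/def2-SVP, 7.9 eV.

Now for the energies, and you need their convention: here the level is ωB97M-V/def2-TZVP//B3LYP-D3(BJ)/def2-SVP in the gas phase, energies are told in free energy (harmonic, 1 M) and a barrier is measured from the separated molecules, save where something else is named. Where does the whole step end? The calculation gives a reaction energy that comes to -33.0 kcal/mol between the separate, relaxed molecules of the two sides, in free energy (harmonic, 1 M) at ωB97M-V/def2-TZVP//B3LYP-D3(BJ)/def2-SVP in the gas phase.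

And the climb itself? On the geometries optimised at B3LYP-D3(BJ)/def2-SVP, the saddle point's and those of the minima on both sides, the barrier in free energy (harmonic, 1 M) above the separated molecules in the gas phase comes to 17.8 kcal/mol at B3LYP-D3(BJ)/def2-SVP, 26.6 kcal/mol at B3LYP/6-31G(d), 24.0 kcal/mol at M06-2X/def2-TZVP, 23.4 kcal/mol at ωB97X-D/6-311+G(d,p) and 25.1 kcal/mol at ωB97M-V/def2-TZVP. The blind forecast of 23.0 kcal/mol for the barrier in free energy (harmonic, 1 M) above the separated molecules at ωB97M-V/def2-TZVP//B3LYP-D3(BJ)/def2-SVP in the gas phase was 2.1 kcal/mol too low.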